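Student: If a paper quotes a barrier for this cycloaddition, how far does the number depend on the level named beside it?

Tutor: Let us begin with the structures. One partner is `CC(=O)/[CH:5]=[N+:9](/C)[O-:8]`. Its carbon C5 carries an acetyl group and a hydrogen, and it is drawn with a double bond to N9. N9 bears a methyl group and a formal positive charge, and its neighbour O8 bears the formal negative charge. The other partner is `O=C[CH:4]=[CH2:2]`. Here C4 carries the aldehyde group, and C2 is the unsubstituted methylene end of the double bond.

The product is `CC(=O)[C@H:5]1[N:9](C)[O:8][CH2:2][C@@H:4]1C=O`. Reading from one side to the other, C5-C4 forms and O8-C2 forms, so a ring closes. As drawn, C5-N9 drops to a single bond, and C4-C2 drops to a single bond. The acetyl group and the aldehyde group end up on neighbouring ring carbons, C5 and C4. At the saddle point the reacting atoms form a ring of five atoms, and its shape is endo.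

The saddle point and the minima on both sides were optimised at B3LYP-D3(BJ)/def2-SVP; each other level is a single point on those structures. What does each of the other levels make of the barrier? How do the reaction energies come out? And what is each shift against the geometry's own level?

A convention comes before any energy: barriers are counted from the separated molecules; unless something else is named they are given in electronic energy, in the gas phase, at B3LYP-D3(BJ)/def2-SVP.

For the barriers, the barrier in electronic energy above the separated molecules in the gas phase, always with the saddle point and the minima on both sides as optimised at B3LYP-D3(BJ)/def2-SVP, comes to 2.9 kcal/mol at B3LYP-D3(BJ)/def2-SVP, 11.6 kcal/mol at B3LYP/6-31G(d), 11.7 kcal/mol at B3LYP/def2-SVP, 8.3 kcal/mol at B3LYP-D3(BJ)/def2-TZVP, 6.7 kcal/mol at M06-2X/def2-TZVP and 4.2 kcal/mol at ωB97X-D/def2-SVP.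

Now the reaction energies, starting with the geometry's own level, where the calculation finds a reaction energy in electronic energy between the separate, relaxed molecules of the two sides at B3LYP-D3(BJ)/def2-SVP in the gas phase that comes to -25.5 kcal/mol. Next in the order of names comes a reaction energy in electronic energy between the separate, relaxed molecules of the two sides at B3LYP/6-31G(d)//B3LYP-D3(BJ)/def2-SVP in the gas phase that comes to -18.5 kcal/mol. Then there is a reaction energy in electronic energy between the separate, relaxed molecules of the two sides at B3LYP/def2-SVP//B3LYP-D3(BJ)/def2-SVP in the gas phase that comes to -17.9 kcal/mol. The fourth entry is a reaction energy in electronic energy between the separate, relaxed molecules of the two sides at B3LYP-D3(BJ)/def2-TZVP//B3LYP-D3(BJ)/def2-SVP in the gas phase that comes to -18.0 kcal/mol. After that stands a reaction energy in electronic energy between the separate, relaxed molecules of the two sides at M06-2X/def2-TZVP//B3LYP-D3(BJ)/def2-SVP in the gas phase that comes to -29.6 kcal/mol. The series closes with a reaction energy in electronic energy between the separate, relaxed molecules of the two sides at ωB97X-D/def2-SVP//B3LYP-D3(BJ)/def2-SVP in the gas phase that comes to -33.7 kcal/mol.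

Now the shifts of the barrier, in the same order. In electronic energy in the gas phase, the change from B3LYP-D3(BJ)/def2-SVP to B3LYP/6-31G(d)//B3LYP-D3(BJ)/def2-SVP raises the barrier, counted from the separated molecules, by 8.7 kcal/mol. In electronic energy in the gas phase, the change from B3LYP-D3(BJ)/def2-SVP to B3LYP/def2-SVP//B3LYP-D3(BJ)/def2-SVP raises the barrier, counted from the separated molecules, by 8.8 kcal/mol. In electronic energy in the gas phase, the change from B3LYP-D3(BJ)/def2-SVP to B3LYP-D3(BJ)/def2-TZVP//B3LYP-D3(BJ)/def2-SVP raises the barrier, counted from the separated molecules, by 5.4 kcal/mol. In electronic energy in the gas phase, the change from B3LYP-D3(BJ)/def2-SVP to M06-2X/def2-TZVP//B3LYP-D3(BJ)/def2-SVP raises the barrier, counted from the separated molecules, by 3.8 kcal/mol. In electronic energy in the gas phase, the change from B3LYP-D3(BJ)/def2-SVP to ωB97X-D/def2-SVP//B3LYP-D3(BJ)/def2-SVP raises the barrier, counted from the separated molecules, by 1.3 kcal/mol.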